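We start at the board with the groups on the reacting atoms of `COC(=O)O[C:2]1=[CH:7][C@H:5](c2ccccc2)[O:4][C:3](=O)[CH2:6]1`. C5 carries a phenyl group and a hydrogen, and it is bonded to the ring oxygen O4. C3 is a carbonyl carbon, joined to O4 and to the methylene carbon C6. C2 carries the methyl carbonate group through an oxygen, and it is double-bonded to C7, which bears one hydrogen and links back to C5. The drawn ring has six members.

We can see at once that two bonds break, C6-C3 and C5-O4. Then C6-C2 rises to a double bond, C7-C5 rises to a double bond, C2-C7 drops to a single bond and O4-C3 gains double-bond character. C3 leaves with both its oxygens as `O=C=O`.

Both paths make and break the same bonds from the same start. What separates them is the new C7-C5 double bond, which we can draw in two ways. The Z-alkene path ends at `C=C(/C=C\c1ccccc1)OC(=O)OC`, and the E-alkene path ends at `C=C(/C=C/c1ccccc1)OC(=O)OC`.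

The forecaster pictured the ring passing through a boat-like arrangement. It reasoned that the ring would hold the new diene in a cisoid shape. It thought that a phenyl group on the outside of that diene would lead to the E-alkene. The forecaster expected that a phenyl group on the inside would lead to the Z-alkene. The inside position should press the phenyl group toward C6 and C2. It should also twist the phenyl group out of conjugation with the growing double bond. The forecaster expected that the E-alkene path would have the lower barrier. It also put a size on the penalty that the Z-alkene path should pay.

Energies are given in electronic energy at ωB97M-V/def2-TZVP//B3LYP-D3(BJ)/def2-SVP in the gas phase, unless something else is named, and a barrier is counted from the reactant at its lowest located minimum. The sequence of the two barriers: the blind forecast that the E-alkene path would have the lower barrier holds: the barrier in electronic energy above the reactant at its lowest located minimum at ωB97M-V/def2-TZVP//B3LYP-D3(BJ)/def2-SVP in the gas phase on the Z-alkene path, 43.9 kcal/mol, is higher than that on the E-alkene path, 37.0 kcal/mol. The blind forecast of 4.0 kcal/mol for the gap by which the E-alkene path would lie below the other, both barriers taken in electronic energy above the reactant at its lowest located minimum at ωB97M-V/def2-TZVP//B3LYP-D3(BJ)/def2-SVP in the gas phase, came out 2.9 kcal/mol too small.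

The E-alkene path is favoured over the Z-alkene path, of the paths computed. For the gap itself, the barrier in electronic energy above the reactant at its lowest located minimum at ωB97M-V/def2-TZVP//B3LYP-D3(BJ)/def2-SVP in the gas phase of the E-alkene path lies 6.9 kcal/mol below that of the Z-alkene path.

We now want to look at the bonds at each transition state, and for that we fix our terms: the bond orders are of Wiberg's kind, in the IAO basis and the charges are IAO charges, at B3LYP-D3(BJ)/def2-SVP. Where does each saddle point stand along its path? The transition state is central in both paths. Let us take C6-C3 on the two paths: the share of its change in bond order that C6-C3 has made at the E-alkene transition state, 27%, is smaller than that at the Z-alkene transition state, 33%. Now we set C5-O4 beside it on the Z-alkene path: C5-O4 is further along than C6-C3 at the Z-alkene transition state. On the E-alkene path we ask the same of these two bonds, and C5-O4 is further along than C6-C3 at the E-alkene transition state. What about the other bond and the atoms around the ring? The two paths are about the same in the share of its change in bond order that C5-O4 has made, the charge on C6, the charge on C5, the charge on O4 and the charge on C3, all at the transition state.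

We also want each path's overall balance from reactant to products, and here the reaction energy in electronic energy between the separate, relaxed molecules of the two sides at ωB97M-V/def2-TZVP//B3LYP-D3(BJ)/def2-SVP in the gas phase on the E-alkene path, 0.9 kcal/mol, is lower than that on the Z-alkene path, 3.6 kcal/mol. Finally we put the pair of barriers side by side once more, as the geometry calculation has them: the barrier in electronic energy above the reactant at its lowest located minimum at B3LYP-D3(BJ)/def2-SVP in the gas phase on the E-alkene path, 30.3 kcal/mol, is lower than that on the Z-alkene path, 36.5 kcal/mol.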